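Let us draw the two partners side by side and simply read them: the azide `N#CC[N:7]=[N+:8]=[N-:4]` and the alkene `CC(C)O[CH:3]=[CH2:6]`. Along the azide we have three nitrogens in a row. N7 carries the cyanomethyl group, with a methylene carbon between N7 and the cyano group. N8 sits in the middle and bears a formal positive charge. N4 stands at the end, bears a formal negative charge and has no substituent. On the alkene, C3 carries the isopropoxy oxygen and one hydrogen, and C6 is the bare methylene end.

The three nitrogens and the two alkene carbons are the reacting atoms, and at the transition state they form a ring of five atoms. We can join the ends in two ways. One way, N7-C6 forms and N4-C3 forms: `N#CC[N:7]=[N+:8]=[N-:4].CC(C)O[CH:3]=[CH2:6]>>CC(C)O[C@@H:3]1[N:4]=[N:8][N:7](CC#N)[CH2:6]1`. The isopropoxy carbon is then bonded to the terminal nitrogen, and the product is `CC(C)O[C@H:3]1[CH2:6][N:7](CC#N)[N:8]=[N:4]1`. We call this the substituted carbon at terminal nitrogen path. The other way, N7-C3 forms and N4-C6 forms: `N#CC[N:7]=[N+:8]=[N-:4].CC(C)O[CH:3]=[CH2:6]>>CC(C)O[C@H:3]1[N:7](CC#N)[N:8]=[N:4][CH2:6]1`. Here the isopropoxy carbon is bonded to N7, and the product is `CC(C)O[C@@H:3]1[CH2:6][N:4]=[N:8][N:7]1CC#N`. We call this the substituted carbon at substituted nitrogen path. Either way C3-C6 drops to a single bond and N7-N8 drops to a single bond. In both products N8 and N4 are joined by a double bond.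

Before any number goes up, we ask what the structures alone led a forecaster to say. The forecaster reasoned that the cyano group should make the azide a better electrophilic partner. It reasoned that the oxygen on C3 should push electron density onto C6. The forecaster thought that the empty orbital of the azide should be largest on N4. The forecaster expected that joining N4 to C6 and N7 to C3 would give the best overlap. The forecaster argued that the alternative would force C6 onto the weaker acceptor site N7. The forecaster expected that the substituted carbon at substituted nitrogen path would have the lower barrier, and that the two barriers would stand clearly apart and form no near tie.

Barriers are counted from the separated molecules; unless something else is named they are given in electronic energy, in the gas phase, at ωB97M-V/def2-TZVP//B3LYP-D3(BJ)/def2-SVP. The blind forecast that the substituted carbon at substituted nitrogen path would have the lower barrier holds: the barrier in electronic energy above the separated molecules at ωB97M-V/def2-TZVP//B3LYP-D3(BJ)/def2-SVP in the gas phase on the substituted carbon at terminal nitrogen path, 21.4 kcal/mol, is higher than that on the substituted carbon at substituted nitrogen path, 16.9 kcal/mol. The blind forecast of 3.5 kcal/mol for the gap by which the substituted carbon at substituted nitrogen path would lie below the other, both barriers taken in electronic energy above the separated molecules at ωB97M-V/def2-TZVP//B3LYP-D3(BJ)/def2-SVP in the gas phase, came out 1.0 kcal/mol too small, which counts as a hit.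

We write the gap next to the structures: the barrier in electronic energy above the separated molecules at ωB97M-V/def2-TZVP//B3LYP-D3(BJ)/def2-SVP in the gas phase of the substituted carbon at substituted nitrogen path lies 4.5 kcal/mol below that of the substituted carbon at terminal nitrogen path. The substituted carbon at substituted nitrogen path is favoured over the substituted carbon at terminal nitrogen path, of the paths computed.

Now we look inside the two transition states. By bond order is meant the Wiberg bond order in the IAO basis, by charge the IAO charge, at B3LYP-D3(BJ)/def2-SVP. The transition state is early in both paths, and the two paths are about the same in the mean share of their change in bond order that the two forming bonds have made and the charge on N4, all at the transition state.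

Where do the two transition states part? We take the two forming bonds, path by path. At the transition state of the substituted carbon at terminal nitrogen path, N7-C6 and N4-C3 are about equally far along. N4-C6 is further along than N7-C3 at the transition state of the substituted carbon at substituted nitrogen path. Condensed into one number, the synchronicity at the transition state of the substituted carbon at terminal nitrogen path, 0.97, is larger than that at the transition state of the substituted carbon at substituted nitrogen path, 0.68.

Turning from the saddle points to the two products, the reaction energy in electronic energy between the separate, relaxed molecules of the two sides at ωB97M-V/def2-TZVP//B3LYP-D3(BJ)/def2-SVP in the gas phase on the substituted carbon at terminal nitrogen path, -32.1 kcal/mol, is higher than that on the substituted carbon at substituted nitrogen path, -35.4 kcal/mol. One further look at the barriers gives this pair: the barrier in electronic energy above the separated molecules at B3LYP-D3(BJ)/def2-SVP in the gas phase on the substituted carbon at terminal nitrogen path, 14.9 kcal/mol, is higher than that on the substituted carbon at substituted nitrogen path, 9.1 kcal/mol.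

The two alkene carbons come next. The calculation places C6 with a charge of -0.28 e at the transition state of the substituted carbon at terminal nitrogen path, and beside it C3 with a charge of 0.06 e. The optimised structure of the rival path has C6 with a charge of -0.34 e at the transition state of the substituted carbon at substituted nitrogen path, and beside it C3 with a charge of 0.13 e.

Now we come to N7, the nitrogen that carries the cyanomethyl group. The charge on N7 at the transition state of the substituted carbon at substituted nitrogen path, -0.28 e, is more negative than that at the transition state of the substituted carbon at terminal nitrogen path, -0.21 e. Does the charge on N7 go along with the barrier here?

In this pair the lower barrier in electronic energy above the separated molecules at ωB97M-V/def2-TZVP//B3LYP-D3(BJ)/def2-SVP in the gas phase goes with the more negative charge on N7 at the transition state.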